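`CO[C:6]([CH:9]=[CH2:4])=[CH2:1].O=C1C=CC(=O)[CH:7]=[C:2]1Br`

On the bromoquinone `O=C1C=CC(=O)[C:2](Br)=[CH:7]1`, the same partner in all four members, the two reacting ring atoms are C2, which carries the bromine, and C7, which carries a hydrogen. Each of them is bonded to a carbonyl carbon. The other partner is a diene with the carbon chain C1, C6, C9, C4, whose two ends are methylene groups, and the group that varies stands on the inner atom C6. The methoxy member, `CO[C:6]([CH:9]=[CH2:4])=[CH2:1].O=C1C=CC(=O)[CH:7]=[C:2]1Br>>CO[C:6]1=[CH:9][CH2:4][C@:2]2(Br)C(=O)C=CC(=O)[C@@H:7]2[CH2:1]1`, can stand for all four in its bond changes. C4-C2 and C1-C7 are the two new bonds, and the reacting atoms form a ring of six atoms at the transition state. C2-C7 drops to a single bond, C4-C9 drops to a single bond, C6-C1 drops to a single bond, and C9-C6 rises to a double bond.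

C6 bears a methoxy group in `[CH2:4]=[CH:9][C:6](=[CH2:1])OC`, a chlorine atom in `[CH2:4]=[CH:9][C:6](=[CH2:1])Cl`, a fluorine atom in `[CH2:4]=[CH:9][C:6](=[CH2:1])F` and a trifluoromethyl group in `[CH2:4]=[CH:9][C:6](=[CH2:1])C(F)(F)F`. As drawn, the members form three groups by the atom bound to C6: oxygen for the methoxy member, a halogen for the chloro and fluoro members, carbon for the trifluoromethyl member. C6 takes up no new bond itself. It is bonded directly to C1, which bonds to C7, the atom with the hydrogen. C4, which bonds to C2, the atom with the bromine, stands two bonds from C6.

What does a change of group at this position do to the height of the barrier? And which other quantity changes from member to member along with it: the energy of the whole reaction, the charge on a reacting atom, or how evenly and how far the new bonds have formed?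

Barriers are counted from the separated molecules; unless something else is named they are given in electronic energy, in the gas phase, at ωB97M-V/def2-TZVP//B3LYP-D3(BJ)/def2-SVP. In rising order of the barrier in electronic energy above the separated molecules at ωB97M-V/def2-TZVP//B3LYP-D3(BJ)/def2-SVP in the gas phase: the methoxy member, 12.8 kcal/mol; the trifluoromethyl member, 13.9 kcal/mol, and the chloro member, 14.3 kcal/mol, about the same; the fluoro member, 15.4 kcal/mol. The four values span a range of 2.6 kcal/mol between the lowest and the highest value of the barrier in electronic energy above the separated molecules at ωB97M-V/def2-TZVP//B3LYP-D3(BJ)/def2-SVP in the gas phase in the series.

The energy of the whole reaction is the first quantity to set beside these barriers. In rising order of the reaction energy in electronic energy between the separate, relaxed molecules of the two sides at ωB97M-V/def2-TZVP//B3LYP-D3(BJ)/def2-SVP in the gas phase: the trifluoromethyl member, -49.0 kcal/mol; the chloro member, -47.0 kcal/mol, and the methoxy member, -46.9 kcal/mol, about the same; the fluoro member, -45.8 kcal/mol.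

The remaining quantities concern the electrons and bonds of the transition state, and for them charges are IAO charges and bond orders are Wiberg bond orders in the IAO basis, at B3LYP-D3(BJ)/def2-SVP. C1 is the reacting atom bonded directly to the carbon that bears the group. In rising order of the charge on C1 at the transition state: the methoxy member, -0.29 e, and the fluoro member, -0.27 e, about the same; the chloro member, -0.24 e, and the trifluoromethyl member, -0.22 e, about the same. Does the charge on C1 go along with the barrier here?

Among the four members, in two of the four pairs that differ in both, the lower barrier in electronic energy above the separated molecules at ωB97M-V/def2-TZVP//B3LYP-D3(BJ)/def2-SVP in the gas phase goes with the more negative charge on C1 at the transition state, in the other two with the less negative: the two do not go one way together; in one further pair the barrier differs though that charge does not.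

Next comes C2, the atom of the quinone that carries the bromine. On this atom the calculation finds -0.16 e on C2 at the transition state of the methoxy member and -0.12 e on C2 at the transition state of the chloro member. The other two members have -0.13 e on C2 at the transition state of the fluoro member and -0.10 e on C2 at the transition state of the trifluoromethyl member.

How evenly do the two new bonds form? In rising order of the synchronicity at the transition state: the methoxy member, 0.46; the fluoro member, 0.71, and the chloro member, 0.73, about the same; the trifluoromethyl member, 0.81. And how far along the path does the saddle point lie? The transition state is early in all four members. In terms of bond order, the two forming bonds have made 34% of their change in bond order on average at the transition state of the methoxy member, and the two forming bonds have made 36% of their change in bond order on average at the transition state of the chloro member. Likewise, the two forming bonds have made 36% of their change in bond order on average at the transition state of the fluoro member, and the two forming bonds have made 35% of their change in bond order on average at the transition state of the trifluoromethyl member.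

For the methoxy, chloro and fluoro members, which of the two new bonds has come further? At the transition state of the methoxy member, C4-C2 is less advanced than C1-C7. In the optimised structures of the two halogen members, at the transition state of the chloro member, C4-C2 is less advanced than C1-C7, and at the transition state of the fluoro member, C4-C2 is less advanced than C1-C7.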